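`C=C1N[CH:4]1[OH:3]`

A hydroxyl group and one hydrogen sit on C4, and its two ring neighbours are a nitrogen bearing one hydrogen and a carbon bearing a methylene group through a double bond. The step as drawn is `C=C1N[CH:4]1[OH:3]>>C=C1N[C:4]1=[O:3].[H][H]`. Sorted by what happens to the bonds, this step stands with steps that start from one molecule, from two public data sets, recomputed alike, in which likewise a hydrogen-hydrogen bond forms, a carbon-hydrogen bond breaks, a hydrogen-oxygen bond breaks and a carbon-oxygen single bond becomes a double bond. The sorting looks at the changing bonds and at which of them share an atom, at nothing beyond in the molecule; the members hold up to 9 non-hydrogen atoms. The starting molecule, `C=C1N[CH:4]1[OH:3]`, is a three-membered ring of two carbons and one nitrogen, with an exocyclic carbon-carbon double bond on one of the ring carbons. The hydroxyl group is made up of O3 and H3, and H4 is the hydrogen on C4. No atom in the drawing carries a formal charge. In this step O3-H3 breaks and C4-H4 breaks. H3-H4 forms, and that new bond is the whole of the second product, the dihydrogen molecule `[H][H]`. C4-O3 rises to a double bond. What is new in `C=C1N[C:4]1=[O:3]` is a carbonyl group in the ring: C4 now bears O3 as a doubly bonded oxygen and has no hydrogen. At the saddle point the reacting atoms C4, O3, H3 and H4 form a ring of four atoms. Barriers from the minimum at the reactant end of the path, in electronic energy, in the gas phase, on geometries optimised at B3LYP-D3(BJ)/def2-SVP. At B3LYP-D3(BJ)/def2-SVP this step's barrier is 86.9 kcal/mol, at ωB97M-V/def2-TZVP 90.9 kcal/mol: a move by +4.0 kcal/mol. Over 106 steps of the class, computed alike, that change has a median of +2.6 kcal/mol; its middle eight tenths run from +1.9 kcal/mol to +5.4 kcal/mol: this step lies inside that span. The class moves by +2.6 kcal/mol in the median, by less than its allowance; on a single step the median may help or not; for a next step of this class computed alike, add the class's median to its barrier at B3LYP-D3(BJ)/def2-SVP and allow 2.8 kcal/mol either way for the barrier at ωB97M-V/def2-TZVP: the sum lay that near in eight of ten or more of the steps counted. Taken as it is, this step's barrier at B3LYP-D3(BJ)/def2-SVP misses the one at ωB97M-V/def2-TZVP by 4.0 kcal/mol; adding the median gives 89.5 kcal/mol and leaves 1.4 kcal/mol: within the allowance. This step is itself among the 106 steps counted.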